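Which bonds have to be made and broken in `C[C:4](C)=[S+:9][O-:5].CN(C)C(=O)C[C:2]#[CH:1]>>CN(C)C(=O)C[C:2]1=[CH:1][O:5][S:9][C:4]1(C)C`? The step drawn here, read from left to right, is a 1,3-dipolar cycloaddition of a sulfine (a thiocarbonyl oxide) to an alkyne. Two bonds form: C4-C2 and O5-C1. No pair of atoms comes apart, and what is lost lies in the multiple bonds. C4-S9, double on the left, drops to a single bond, and C2-C1, triple on the left, is a double bond on the right. What are the two molecules on the left? In the sulfine, C4 carries two methyl groups and is double-bonded to S9, and S9 carries O5; S9 has a formal positive charge and O5 a formal negative one. The alkyne is terminal: C1 bears its hydrogen, and C2 bears a methylene group attached to the carbonyl carbon of a dimethylamide group. Which end of the dipole meets which alkyne carbon? The sulfine carbon C4 bonds to the inner alkyne carbon C2, and O5 bonds to the terminal carbon C1. And what do you have on the right? You have one neutral molecule with a five-membered ring, made up of C4, C2, C1, O5 and S9, and its one ring double bond lies between C2 and C1.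

Each reaction energy is taken between the separate, relaxed molecules of the two sides; the geometries come from B3LYP-D3(BJ)/def2-SVP and stay the same at both levels; the energies are electronic, in the gas phase. From B3LYP-D3(BJ)/def2-SVP to ωB97M-V/def2-TZVP this step's reaction energy goes from -60.7 kcal/mol to -48.5 kcal/mol; the shift is +12.2 kcal/mol. In this class, with 679 steps counted, the median shift is +11.6 kcal/mol, with eight of ten between +9.0 kcal/mol and +13.7 kcal/mol; among those counted, this step lies inside that span. As to a further step of the class, its reaction energy at B3LYP-D3(BJ)/def2-SVP plus 11.6 kcal/mol stands for the one at ωB97M-V/def2-TZVP, with a margin of 2.6 kcal/mol, that span's farthest reach from its median; the margin is on the shift between the two levels alone, not on how accurate either level is. Applied to this step, the rule turns -60.7 kcal/mol into -49.1 kcal/mol (plus 11.6 kcal/mol); the value computed at ωB97M-V/def2-TZVP is -48.5 kcal/mol; the difference, 0.6 kcal/mol, is inside the margin.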